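`C[C@:2]1([CH:3]=O)[CH:4]=[CH:9][CH:5]=[C:6]1c1ccc(Cl)cc1>>C[C:2]1=[C:6](c2ccc(Cl)cc2)[CH:5]=[CH:9][C@@H:4]1[CH:3]=O`

`C[C:6]1=[CH:5][CH:9]=[CH:4][C@:2]1(C)[CH:3]=O>>C[C:6]1=[C:2](C)[C@@H:4]([CH:3]=O)[CH:9]=[CH:5]1`

The pair shown is made of two reactions of a single class: from left to right as drawn, a [1,5]-sigmatropic shift of an acyl group around a cyclopentadiene ring each time.

The one change between the two structures is the group on C6: a 4-chlorophenyl group in the 4-chlorophenyl member, a methyl group in the methyl member. Each left-hand side is a five-membered carbon ring of C2, C4, C9, C5 and C6, with double bonds at C4-C9 and C5-C6. C2 is the ring carbon with no double bond. It carries the formyl group, whose carbon is C3, and a methyl group that both members have, separate from the group on C6. Each right-hand side is an isomer of its left-hand side: the formyl group stands on C4, and C2 carries only its methyl group.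

The bond changes are the same in both members. C3-C4 forms, a bond that the left-hand side does not have, and C3-C2 breaks, so it is gone on the right-hand side. In the ring, C2-C6 rises to a double bond and C9-C5 rises to a double bond, while C4-C9 drops to a single bond and C5-C6 drops to a single bond. The varied group is bonded to C6 on both sides, which puts it on an atom of two of these ring bonds, C2-C6 and C5-C6. Counted from the bonds that form and break, C6 is next to C2, the ring end of C3-C2, and two bonds from C4, the ring end of C3-C4, by way of C2.

Only the level changes; the reaction energies stay electronic and in the gas phase; two reaction energies within 1.0 kcal/mol of each other are too close to call; otherwise the more negative one is named as the lower; a reaction energy is, for both members, the difference between the reactant and the product, each at its lowest located minimum, left-hand side subtracted from right-hand side; the same structures, those optimised at B3LYP-D3(BJ)/def2-SVP, are used at both levels.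

The 4-chlorophenyl member has a reaction energy of 1.2 kcal/mol at B3LYP-D3(BJ)/def2-SVP, the methyl member one of -0.3 kcal/mol; the difference comes to 1.5 kcal/mol, and the lower value belongs to the methyl member.

Taken at ωB97M-V/def2-TZVP, the reaction energy is 0.3 kcal/mol in the 4-chlorophenyl member's case and -0.2 kcal/mol in the methyl member's; the two differ by 0.5 kcal/mol: too close to call.

On paper, the methyl member's reaction forwards and the 4-chlorophenyl member's backwards add up to an exchange, whose energy is the methyl member's reaction energy less the 4-chlorophenyl member's.

The step from B3LYP-D3(BJ)/def2-SVP to ωB97M-V/def2-TZVP changes the reaction energy of the 4-chlorophenyl member by -0.9 kcal/mol and that of the methyl member by +0.1 kcal/mol; the difference was -1.5 kcal/mol and becomes -0.5 kcal/mol: a change of 1.0 kcal/mol.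

Within the class (155 counted pairs from 129 reactions), signs aside, the median is 0.6 kcal/mol for a reaction energy's shift and 0.3 kcal/mol for a difference's change, and 0.7 kcal/mol bounds the change in eight pairs out of ten; for the 78 pairs that can be ranked at B3LYP-D3(BJ)/def2-SVP, the ranking at ωB97M-V/def2-TZVP is the same in 60, reversed in none and too close to call in 18; this pair was itself counted.

Looking ahead to the next pair of this class, the difference at ωB97M-V/def2-TZVP can be put equal to the one at B3LYP-D3(BJ)/def2-SVP, a rule that is off by 0.7 kcal/mol or less eight times out of ten; the ranking is kept in 60 of 78 ranked pairs; single reaction energies are shifted at least twice as much, 0.6 kcal/mol against 0.3 kcal/mol in the median; whether either level is right in itself, these counts do not say.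

This pair's own difference changes by 1.0 kcal/mol between the two settings, outside the rule's 0.7 kcal/mol; and a ranking is possible at B3LYP-D3(BJ)/def2-SVP (the methyl member lower) but not at ωB97M-V/def2-TZVP.

How often such an estimate holds was counted on some computed cases of the class; for further cases it may hold less often.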